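`N[CH:5]1CC1C=O.O=[C:7]=[NH:6]>>N[C:5]1([C:7](=O)[NH2:6])CC1C=O` is the first reaction I want to read, and `O=[C:4](O)[NH2:12].C[CH:8]=[CH2:11]>>C[CH:8]([C:4](=O)O)[CH2:11][NH2:12]` is the second reaction. When an aminocyclopropane aldehyde adds its ring carbon-hydrogen bond across isocyanic acid, and when carbamic acid adds its carbon-nitrogen bond across propene, how far apart do the two barriers lie, and which sits on top, in electronic energy and again in free energy?

Start with the left side of the first reaction. One molecule there is a three-membered carbon ring with three different corners. C5 holds an amino group and one hydrogen, H5. The next corner holds a formyl group, an aldehyde, and one hydrogen of its own. The third corner is a plain methylene. A chemist at the drawing board sees a primary amine and an aldehyde on one ring, and a single hydrogen on the carbon that bears the nitrogen. The partner is isocyanic acid, a chain of three heavy atoms: an oxygen double-bonded to C7, and C7 double-bonded to N6, which holds one hydrogen. C7 itself holds no hydrogen.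

Now compare the two sides of the arrow. On the right, C5 keeps its amino group and its place in the ring, H5 has gone from it, and C7 stands in its position. C5-C7 forms, a new carbon-carbon bond between the ring and the partner. C5-H5 breaks. N6-H5 forms, and H5 ends on the nitrogen of the partner. C7-N6 drops to a single bond, and the oxygen on C7 stays double-bonded. Two bonds form, one breaks, and one drops from double to single. What stands on the right that was not there on the left is a primary amide, with two hydrogens on N6, hanging from the ring at C5. C5 now bears no hydrogen at all: its two groups outside the ring are the amino group and the amide. The aldehyde and the methylene corner pass through untouched, and the three-membered ring stays closed. In the transition state C5, H5, N6 and C7 make up a ring of four atoms. Counting off the drawing, with the aldehyde hydrogen included, the cyclopropane holds seven bonds to hydrogen and its partner one, which makes eight on the left.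

Now the second reaction, which has no ring anywhere in its drawing. One molecule is carbamic acid: C4 holds a double-bonded oxygen, a hydroxyl group and the amino nitrogen N12. The other is propene, with a methyl group on C8 and C8 double-bonded to the methylene end, C11. Here the arrow moves heavy atoms. C8-C4 forms, a new carbon-carbon bond that brings the acid carbon onto the alkene carbon bearing the methyl group. C11-N12 forms, a new carbon-nitrogen bond at the methylene end. C4-N12 breaks, and the amino group is gone from the acid carbon. C8-C11 drops to a single bond. Two bonds form here too, one breaks, and one drops from double to single. On the right stands one open chain: C8 holds a methyl group, a hydrogen, the carboxylic acid built on C4, and C11, which now ends in the primary amine at N12. In the transition state C4, N12, C11 and C8 make up a ring of four atoms. Every hydrogen stays on the atom it started on: N12 keeps two, C8 one, C11 two. Carbamic acid holds three bonds to hydrogen and propene six, which makes nine on the left, and all nine stand unchanged on the right.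

Lay the two drawings next to each other. Each one takes a single bond in one molecule, breaks it, and hands its two ends to the two ends of a double bond in the other molecule. Each product gains a new carbon-carbon bond, and each ends with a carbonyl group on the carbon that came in. The parts differ as well. The bond taken apart is a carbon-hydrogen bond in the first reaction and a carbon-nitrogen bond in the second reaction. The double bond that receives the two ends is a carbon-nitrogen one in the first reaction and a carbon-carbon one in the second reaction. The first reaction ends with an amide, an amine and an aldehyde on a ring; the second reaction ends with a carboxylic acid and an amine on an open chain.

Read across the two drawings, in the first reaction a hydrogen is among the atoms whose bonds form or break, in the second reaction none is; both start from two molecules and end as one; the two are paired because their electronic barriers lie within 5.0 kcal/mol, their heavy atoms within three, they share no molecule and are not of one class.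

The level is ωB97M-V/def2-TZVP on geometries from B3LYP-D3(BJ)/def2-SVP in the gas phase throughout; each barrier is counted from the separated molecules. A frequency calculation at B3LYP-D3(BJ)/def2-SVP gives the zero-point and thermal terms; the temperature is 298.15 K. Take the cyclopropane and its three-atom partner. The first reaction's barrier in kcal/mol: electronic energy 62.4; with zero-point energy 61.3; enthalpy 60.6; free energy (harmonic, 1 atm) 72.7; free energy (low modes after Grimme, 1 M) 71.1. From electronic energy to free energy, the second reaction's barrier in kcal/mol reads 60.1 (electronic energy), 61.0 (zero-point energy added), 60.1 (enthalpy), 73.5 (free energy, harmonic, 1 atm), 71.7 (free energy, low modes after Grimme, 1 M). Both right-hand sides are a single molecule holding an amino group and a carbonyl group. At 298.15 K a move of the standard state from 1 atm to 1 M takes 1.9 kcal/mol (RT ln 24.46) off both free-energy barriers: two molecules become one saddle point in each reaction. The low modes' treatment after Grimme moves the first reaction's barrier by about +0.3 and the second's by about +0.2 kcal/mol in the last step, apart from the standard state.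

The first reaction's barrier is the higher by 2.3 kcal/mol in electronic energy; in free energy (low modes after Grimme, 1 M) no more than 1.0 kcal/mol lies between the two. Zero-point energy changes the first reaction's barrier less the second's by -2.0, the step to enthalpy by +0.2, the step to free energy by -1.3 and the last step by +0.2 kcal/mol: -2.9 kcal/mol in all, from +2.3 kcal/mol in electronic energy to -0.6 kcal/mol in free energy (low modes after Grimme, 1 M); a plus raises the first reaction's barrier against the second's. No other step moves the gap as far as zero-point energy does; in 57 of every 100 pairs of this kind (a hydrogen at the changing bonds in one reaction alone; both from two molecules to one) drawn as this one is, computed alike, in which one step leads at all, the same step leads. Zero-point energy shifts the first reaction's barrier by -1.1 and the second reaction's by +0.9 kcal/mol; 2.0 kcal/mol lies between the two steps, and the lower one is the first reaction's. In the cyclopropane drawing, C5-H5 joins the ring carbon that carries the amino group to its one hydrogen. Above 2,500 cm-1 the first reaction has eight modes in the two separate molecules and seven at the saddle point, the second nine and nine; in both the first count equals the number of bonds to hydrogen atoms; C5-H5, the one bond to hydrogen that breaks in the first reaction, stands beside one such mode that is missing at its saddle point; the second reaction has no bond to hydrogen that breaks and keeps every such mode. With the stretches of the bonds to hydrogen in both drawings on one side and everything else on the other, of the two zero-point steps the modes above 2,500 cm-1 give -4.8 in the first reaction and -0.6 kcal/mol in the second, 4.2 kcal/mol apart, the lower in the first reaction; all other modes together give +3.7 in the first and +1.5 kcal/mol in the second. For the two reactions drawn here, as in 67 of 100 pairs of this kind, the reaction with a hydrogen among the atoms whose bonds form or break has the lower zero-point step; this share is counted over all pairs of the kind, and asks only which zero-point step is the lower. The modes above 2,500 cm-1 are the stretches of the bonds to hydrogen; in the first reaction the hydrogen whose bond breaks has no such stretch at the saddle point, and that stretch's zero-point energy comes off the barrier; all other modes together take back 2.2 kcal/mol of the 4.2 kcal/mol that the modes above 2,500 cm-1 put between the two zero-point steps.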